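`C/[CH:4]=[N+:9](/C)[O-:5].C[C:2]([N+](=O)[O-])=[CH2:7]>>C[C@H:4]1[N:9](C)[O:5][CH2:7][C@@:2]1(C)[N+](=O)[O-]`

`CC/[CH:4]=[N+:9](/C)[O-:5].C[C:2]([N+](=O)[O-])=[CH2:7]>>CC[C@@H:4]1[N:9](C)[O:5][CH2:7][C@:2]1(C)[N+](=O)[O-]`

The pair shown is made of two reactions of a single class: from left to right as drawn, a 1,3-dipolar cycloaddition of a nitrone to an alkene each time.

One swap separates the two drawings: the methyl member has a methyl group on C4 of the nitrone, and the ethyl member has an ethyl group on that same carbon. The rest of the atoms read alike in both members, so one description does for the pair. Left-hand side: two separate molecules. One is the nitrone, with a C4-N9 double bond, a methyl group and O5 on N9, N9 formally positive and O5 formally negative. The other is the alkene, with a C2-C7 double bond; C2 carries a methyl group and the nitro group, and C7 is a methylene end. Right-hand side: one molecule, a five-membered ring running C4, N9, O5, C7, C2 and back to C4. New on the right: C4-C2 forms and O5-C7 forms. C4-N9 drops to a single bond, C2-C7 drops to a single bond, and the formal charges on N9 and O5 are gone. The swapped group sits directly on C4, an atom whose bonds change: on the left it is attached to the C4-N9 double bond, and on the right it is attached to a ring carbon bonded to N9 and C2.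

Structures are not part of the comparison: reactants and products are those of B3LYP-D3(BJ)/def2-SVP, and so are the harmonic frequencies; right-hand side less left-hand side, taken between the separate, relaxed molecules of the two sides: that is either member's reaction energy; a difference of 1.0 kcal/mol or less is too close to call; above that, the lower reaction energy is the more negative or less positive one; the four reaction energies are computed at B3LYP-D3(BJ)/def2-SVP for the gas phase; free energy is meant at 298.15 K, with each molecule as an ideal gas at 1 atm; both reactions join two molecules into one; the entropy lost with the free motion of two molecules enters only the free energy, with a plus sign.

The methyl member's reaction energy in electronic energy amounts to -27.7 kcal/mol, the ethyl member's to -26.9 kcal/mol: too close to call, the difference being 0.8 kcal/mol.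

Taken in free energy, the reaction energy is -9.0 kcal/mol in the methyl member's case and -7.6 kcal/mol in the ethyl member's; the two differ by 1.4 kcal/mol, with the methyl member the lower.

Run the ethyl member's reaction forwards and the methyl member's backwards, on paper: the energy of that exchange is the ethyl member's reaction energy less the methyl member's.

As the kind of energy changes, the methyl member's reaction energy shifts by +18.7 kcal/mol, the ethyl member's by +19.3 kcal/mol: the difference goes from +0.8 kcal/mol to +1.4 kcal/mol, a change of 0.6 kcal/mol.

From 353 reactions of this class 286 pairs were formed and counted: signs aside, the median is 17.5 kcal/mol for a reaction energy's shift and 0.5 kcal/mol for a difference's change, and 1.0 kcal/mol bounds the change in eight pairs out of ten; a lower member is named in electronic energy in 195 pairs; in free energy that member stays lower in 174, gives way in none, and the call is too close in 21; this pair was itself counted.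

For one more pair from the class, estimate the difference in free energy by the one in electronic energy; eight times out of ten the two lie within 1.0 kcal/mol; in 174 of the 195 ranked pairs the lower member stays the same; one reaction energy alone shifts by 17.5 kcal/mol in the median, at least double the 0.5 kcal/mol of a difference; what is measured is the change of the kind of energy, not the error of the harmonic treatment.

For this pair the rule is off by 0.6 kcal/mol, a miss within the 1.0 kcal/mol that covers eight pairs in ten; in electronic energy no lower member can be named, while in free energy the methyl member lies lower.

How often such an estimate holds was counted on some computed cases of the class; for further cases it may hold less often.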